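`N#C[C:8]1=[CH:7]C[CH:2]=[CH:3]1.N#C[C:6]#[C:5]C#N`

The ring in which the bonds change holds six atoms at the saddle point of this reaction, C7, C8, C3, C2, C5 and C6: `N#C[C:8]1=[CH:7]C[CH:2]=[CH:3]1.N#C[C:6]#[C:5]C#N>>N#C[C:8]1=[CH:3][C@@H:2]2C[C@H:7]1[C:6](C#N)=[C:5]2C#N`.

As drawn, from left to right, this step is a Diels-Alder reaction with an alkyne as the dienophile.

Which of these atoms belong to which molecule? The molecule `N#C[C:8]1=[CH:7]C[CH:2]=[CH:3]1` supplies four of them. It is a carbon ring of five atoms with two double bonds, C7-C8 and C3-C2, joined by the single bond C8-C3. These four carbons are the diene, with C7 and C2 as its ends. The fifth ring atom is a methylene carbon, bonded to both C7 and C2. The alkyne `N#C[C:6]#[C:5]C#N` supplies the other two, C6 and C5, joined by a triple bond.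

What sits at the reacting atoms? C8 bears a cyano group, while C7, C3 and C2 bear one hydrogen each. The cyano group on C8 therefore stands on an inner carbon of the diene, directly bonded to the end C7. The other end, C2, is separated from C8 by C3. On the alkyne, C6 and C5 each bear one cyano group and no hydrogen.

Which bonds change? Two new bonds form, C7-C6 and C2-C5. C7-C8 drops to a single bond, and so does C3-C2. C8-C3 rises to a double bond. C6-C5 drops from a triple to a double bond. No bond of the three cyano groups changes, and the methylene carbon keeps its bonds to C7 and C2.

What is new in the product, `N#C[C:8]1=[CH:3][C@@H:2]2C[C@H:7]1[C:6](C#N)=[C:5]2C#N`? It is a bicycle with C7 and C2 as its bridgeheads, each bearing a hydrogen. Three bridges link them: C8-C3 with its double bond, C6-C5 with its double bond, and the methylene carbon.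

B3LYP-D3(BJ)/def2-SVP for energies, geometries and harmonic frequencies alike, ideal gases at 298.15 K and 1 atm each; in this class two molecules meet at the saddle point, and barriers count from the separated molecules.

Added here are the changes in zero-point energy and thermal enthalpy and the entropy term, which is minus the temperature times the change in entropy.

In electronic energy 10.0 kcal/mol, in free energy 22.0 kcal/mol: this reaction's correction comes to +12.0 kcal/mol.

By itself the entropy term is +11.5 kcal/mol: two molecules that moved freely are one unit at the saddle point, and that motion is now vibration.

78 reactions counted for the class: a median correction of +12.2 kcal/mol, four in five between +11.3 kcal/mol and +12.6 kcal/mol; here it lies inside that range.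

For a further reaction of the class: its electronic barrier plus 12.2 kcal/mol, margin 0.9 kcal/mol: enough in at least four of five counted reactions.

Here: 10.0 kcal/mol plus 12.2 kcal/mol makes 22.2 kcal/mol, against 22.0 kcal/mol computed: 0.2 kcal/mol apart, inside the margin.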